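In the reactant `C[C:2](C)([CH:9]=O)/[CH:3]=[CH:6]\O`, C2 is a quaternary carbon. It carries two methyl groups, the formyl carbon C9 and the alkene carbon C3. C3 is doubly bonded to C6, and C6 bears a hydroxyl group, so the alkene is an enol. In the product `C[C:2](C)=[CH:3][CH:6](O)[CH:9]=O`, the formyl group stands on C6, next to the hydroxyl group, and C2 keeps only its two methyl groups and C3.

Reading one structure against the other gives the bond changes. C2-C9 breaks and C6-C9 forms, so the formyl group passes from one end of the three-carbon unit C2, C3, C6 to the other end. C2-C3 rises to a double bond, and C6-C3 drops to a single bond. The carbonyl oxygen and the hydroxyl oxygen stay attached to the same carbons as before, and no hydrogen changes its place. At the saddle point the reacting atoms C2, C3, C6 and C9 form a ring of four atoms, with C9 between its old partner and its new one.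

The saddle point and the minima on both sides of it were optimised at B3LYP-D3(BJ)/def2-SVP; each further level is a single point on these structures. How high is the barrier for moving a formyl group through such a ring? What does leaving out the dispersion term do to this number, and what does going to M06-2X/def2-TZVP do to it?

A convention comes before any energy: energies are given in electronic energy at B3LYP-D3(BJ)/def2-SVP in the gas phase, unless something else is named, and a barrier is counted from the minimum at the reactant end of the path.

The shifts are taken one level after another, starting from the geometry's own level. For the dispersion term the calculation finds that at B3LYP-D3(BJ)/def2-SVP, in electronic energy, the D3(BJ) dispersion term moves the barrier, counted from the minimum at the reactant end of the path, by 0.3 kcal/mol, which counts as about the same. For the other level, set against B3LYP-D3(BJ)/def2-SVP, M06-2X/def2-TZVP//B3LYP-D3(BJ)/def2-SVP raises the barrier, counted from the minimum at the reactant end of the path, by 1.6 kcal/mol, both in electronic energy in the gas phase.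

The barriers themselves stand in the same sequence of levels: the barrier in electronic energy above the minimum at the reactant end of the path in the gas phase, always with the saddle point and the minima on both sides as optimised at B3LYP-D3(BJ)/def2-SVP, comes to 54.3 kcal/mol at B3LYP-D3(BJ)/def2-SVP, 54.0 kcal/mol at B3LYP/def2-SVP and 55.9 kcal/mol at M06-2X/def2-TZVP.

There remains the energy difference between the enol aldehyde and the hydroxy aldehyde. The geometry's own level yields a 2.9 kcal/mol reaction energy in electronic energy between the minima at the two ends of the path at B3LYP-D3(BJ)/def2-SVP in the gas phase. With the dispersion term left out, the result is a 1.7 kcal/mol reaction energy in electronic energy between the minima at the two ends of the path at B3LYP/def2-SVP//B3LYP-D3(BJ)/def2-SVP in the gas phase. The last of the three single points returns a 2.2 kcal/mol reaction energy in electronic energy between the minima at the two ends of the path at M06-2X/def2-TZVP//B3LYP-D3(BJ)/def2-SVP in the gas phase.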